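Read off the drawing first: in `COC(OC)[C@H:3]1[O:9][O:2][O:5][CH2:1]1>>[O:5]=[CH2:1].COC(OC)/[CH:3]=[O+:9]\[O-:2]` a dimethoxymethyl group sits on C3, and C1 next door is a bare methylene end with two hydrogens. As drawn, from left to right, this step is a cycloreversion of a primary ozonide to a carbonyl oxide and a carbonyl compound.

The reactant has a five-membered ring with a chain of three oxygens in it. Going round: C3, O9, O2, O5, C1, and a carbon-carbon bond closes the loop back to C3. Every ring bond is drawn as a single bond. O2 is the middle oxygen of the chain; O9 ties the chain to C3 and O5 ties it to C1. C3 is the one stereocentre in the molecule, and it bears one hydrogen and the acetal carbon, whose two methoxy groups stand outside the ring. No bond at the acetal carbon changes, and the methoxy groups stay as drawn.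

Two ring bonds break: C3-C1 and O2-O5. That cuts the ring into two fragments. One fragment holds C1 and O5: O5-C1 rises to a double bond, which makes it formaldehyde, with C1 still bearing its two hydrogens. The other holds C3, O9 and O2, with O2 still attached to O9: C3-O9 rises to a double bond, O9 now bears a formal positive charge, and O2 is a terminal oxygen with a formal negative charge. The two formal charges cancel, so this fragment is neutral overall. C3 keeps its hydrogen and the acetal carbon, and it is no longer a stereocentre.

In this class one molecule passes through the saddle point; level, geometries and harmonic frequencies: B3LYP-D3(BJ)/def2-SVP, gas phase; both barriers count from the reactant at its lowest located minimum. The energy that vibrations keep at absolute zero, the zero-point energy, differs between starting point and saddle point: that difference is added. A correction of -2.1 kcal/mol leads from 19.7 kcal/mol in electronic energy to 17.6 kcal/mol with zero-point energy. 32 reactions of the class are counted: their median correction is -2.0 kcal/mol, and four of five run from -2.3 kcal/mol to -1.8 kcal/mol. Among these reactions a correction of -2.0 kcal/mol brought the electronic barrier to the one with zero-point energy, within a margin of 0.3 kcal/mol, in at least four cases in five. Here: 19.7 kcal/mol less 2.0 kcal/mol leaves 17.7 kcal/mol, against 17.6 kcal/mol computed: 0.1 kcal/mol apart, inside the margin.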